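In `[CH2:9]=[N+:7]=[N-:1].CC(C)(C)[C:5]#[CH:2]>>CC(C)(C)[C:5]1=[CH:2][N:1]=[N:7][CH2:9]1`, the alkyne carbon C5 bears the tert-butyl group, while its neighbour C2 carries a hydrogen atom. Along the three-atom chain of the other molecule, the methylene carbon C9 stands at one end and N1 at the other, with N7 between them. N7 has the positive formal charge and N1 the negative one. Two bonds form: C9-C5 joins the methylene carbon to the substituted alkyne carbon, and N1-C2 joins the terminal nitrogen to the carbon bearing hydrogen. C9-N7 drops to a single bond. C5-C2 is drawn as a triple bond on the left and as a double bond on the right.

As drawn, from left to right, this step is a 1,3-dipolar cycloaddition of a diazo compound to an alkyne.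

At the saddle point the reacting atoms form a ring of five atoms. That saddle point and the minima on both sides were optimised at B3LYP-D3(BJ)/def2-SVP, and each other level discussed here is a single point on those geometries. How high is the barrier on these structures? How far does the number differ at PBE0-D3(BJ)/def2-TZVP and at ωB97M-V/def2-TZVP? And what reaction energy does each level give?

Unless something else is named, barriers are counted from the separated molecules and given in electronic energy, in the gas phase, at B3LYP-D3(BJ)/def2-SVP. The shifts come first, one level at a time. In the calculation, from B3LYP-D3(BJ)/def2-SVP to PBE0-D3(BJ)/def2-TZVP//B3LYP-D3(BJ)/def2-SVP the barrier, counted from the separated molecules, moves by 0.9 kcal/mol: the two values count as about the same; both barriers are in electronic energy in the gas phase. The second single-point level is a separate question: computed on those same geometries, from B3LYP-D3(BJ)/def2-SVP to ωB97M-V/def2-TZVP//B3LYP-D3(BJ)/def2-SVP the barrier, counted from the separated molecules, rises by 3.2 kcal/mol; both barriers are in electronic energy in the gas phase.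

Now the barriers themselves, in the same order of levels. The level of the geometry yields a barrier of 15.5 kcal/mol in electronic energy above the separated molecules at B3LYP-D3(BJ)/def2-SVP in the gas phase. The first single point arrives at a barrier of 16.4 kcal/mol in electronic energy above the separated molecules at PBE0-D3(BJ)/def2-TZVP//B3LYP-D3(BJ)/def2-SVP in the gas phase. The second single point comes to a barrier of 18.7 kcal/mol in electronic energy above the separated molecules at ωB97M-V/def2-TZVP//B3LYP-D3(BJ)/def2-SVP in the gas phase.

The remaining question concerns the two ends of the step, the reactants and the product `CC(C)(C)C1=CN=NC1`. The level of the geometry yields a reaction energy of -54.2 kcal/mol in electronic energy between the separate, relaxed molecules of the two sides at B3LYP-D3(BJ)/def2-SVP in the gas phase. The first single point arrives at a reaction energy of -59.8 kcal/mol in electronic energy between the separate, relaxed molecules of the two sides at PBE0-D3(BJ)/def2-TZVP//B3LYP-D3(BJ)/def2-SVP in the gas phase. The second single point comes to a reaction energy of -56.1 kcal/mol in electronic energy between the separate, relaxed molecules of the two sides at ωB97M-V/def2-TZVP//B3LYP-D3(BJ)/def2-SVP in the gas phase.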